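`[Pd+:4]<-1<-2(<-[CH2:3]=[CH2:6]2)(<-[P:1](C)(c2ccccc2[P:5]1(C)C)C)[c:2]1c(c(cnc1)Cl)NNC([C@@H]1CCc2ccccc2C1)=O`

Around Pd4 sit P1 and P5, the alkene carbons C3 and C6, and C2 of a pyridine ring that carries chlorine and, on the carbon between chlorine and C2, a hydrazide nitrogen: `[Pd+:4]<-1<-2(<-[CH2:3]=[CH2:6]2)(<-[P:1](C)(c2ccccc2[P:5]1(C)C)C)[c:2]1c(c(cnc1)Cl)NNC([C@@H]1CCc2ccccc2C1)=O>>[Pd+:4]<-1<-2([CH2:3][CH2:6][c:2]23cncc(c3NNC([C@@H]2CCc3ccccc3C2)=O)Cl)<-[P:1](c2ccccc2[P:5]1(C)C)(C)C`. The origin of both energies and geometries is the neural network potential OrbMol v2. In the starting complex Pd4 bears bis(dimethylphosphino)benzene, and the complex is a cation with one charge, taken without a counterion. The step is an insertion of an alkene into a bond between cationic palladium and an aryl carbon. As drawn, C2-C6 forms, Pd4-C6 breaks and Pd4-C2 loosens. In the end form, C3 and C6 form a chain of carbons from Pd4 to the pyridine ring. C2 stays on Pd4 at the end in a looser hold, drawn as an arrow. At the start C2 stands across Pd4 from P5, at the end C3 from P1, and no rearranged form was computed. At the start the alkene already lies in the plane of the other ligands, and the cost of turning it from an upright form is not counted.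

The forecaster saw the drawing, the kind of step, the method and a note on the starting form, but no number. The forecaster took the metal for a cationic, electron-poor centre whose strong pull on the alkene made that ligand a ready acceptor for the migrating group. It judged the bond from Pd4 to C2 already weakened by the phosphorus opposite, and with little turning of the alkene left to pay for, it leaned toward a modest barrier. Against this it set the electron-poor pyridine ring and the neighbouring nitrogen substituent, which it thought would hinder the migration of C2 a little and add some crowding, though the other carbon beside C2 stood open. The ring, it reasoned, could turn perpendicular to the coordination plane and migrate through its pi face, easing the saddle point. It expected a moderately downhill step, as the swap of a metal-aryl bond and an alkene pi bond for a carbon-carbon bond and a metal-alkyl bond left a vacant site that side-on contact from the arene would refill. It pictured the saddle point as a tight, early-to-middle arrangement, with C2 bridging the metal and C6 and its bond to Pd4 only a little stretched.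

At the transition state C2-C6 comes to 1.98 Å; it is 2.76 Å in the first minimum and 1.52 Å in the second minimum. The guess for C2-C6 in the transition state, 2.03 Å, lay 0.05 Å too long. Pd4-C2 runs from 2.07 Å in the first minimum to 2.14 Å at the saddle point. The guess for Pd4-C2 in the transition state, 2.13 Å, proved 0.01 Å too short. Pd4-C6 moves from 2.37 Å through 2.36 Å at the saddle point to 2.70 Å. C3-C6 measures 1.43 Å in the transition state, against 1.35 Å in the first minimum and 1.53 Å in the second minimum. At the transition state Pd4-C3 is 2.10 Å, in the second minimum 2.06 Å. Pd4-P1 is 2.24 Å in the first minimum, 2.30 Å at the transition state and 2.36 Å in the second minimum. At the transition state Pd4-P5 reads 2.26 Å; it is 2.33 Å in the first minimum and 2.21 Å in the second minimum. The angle P5-Pd4-P1 is 86° in the first minimum, 87° in the transition state and 88° in the second minimum. OrbMol v2 was fitted to ωB97M-V/def2-TZVPD, and a small network trained at that level on like steps corrected its electronic energies. The calculated path runs from the alkene complex to the alkyl chain on Pd4. The scale is gas-phase electronic energy, from the first minimum, unless said otherwise. The step demands a climb of 15.4 kcal/mol in electronic energy to the saddle point. A single starting conformer underlies the barrier. It also carries an activation barrier of 16.6 kcal/mol in free energy (298 K, one atmosphere, low modes after Grimme). The thermal terms were taken from the potential without the correction. The guess for the barrier in electronic energy, 14.0 kcal/mol, lay 1.4 kcal/mol too low. The end lies 6.7 kcal/mol below the start in electronic energy. For end minus start in electronic energy the forecast stood at -13.0 kcal/mol, 6.3 kcal/mol too low. In free energy at 298 K the end lies at -4.8 kcal/mol against the start. The second minimum faces a return barrier of 22.1 kcal/mol in electronic energy.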